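`Clc1c[n:9][c:3]([N:7]=[N+:8]=[N-:2])cn1`

Two groups can be read off the drawings at once: the azide on C3, next to the ring nitrogen N9, and the group on the ring carbon opposite C3. That second group is chlorine in the chloro member and hydrogen in the hydrogen member. The chloro member closes as `Clc1c[n:9][c:3]([N:7]=[N+:8]=[N-:2])cn1>>Clc1c[n:9]2[n:2][n:8][n:7][c:3]2cn1`, and the hydrogen member as `c1c[n:9][c:3]([N:7]=[N+:8]=[N-:2])cn1>>c1c[n:9]2[n:2][n:8][n:7][c:3]2cn1`. In both, the end nitrogen of the azide, N2, reaches N9, so the new bond N9-N2 forms. The product carries a five-membered ring fused to the six-membered ring of the starting molecule. The carbon that bears the varied group is no reacting atom. One further ring carbon stands between it and N9.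

What has to be known is whether a group at that place reaches the reacting atoms at all, and the drawing cannot tell how high either barrier stands. What should chlorine do there? The forecaster reasoned that chlorine would draw density out of the ring through the bond framework. That pull should lower the energy of the N9 lone pair and leave it a poorer nucleophile toward N2. The forecaster argued that pi donation from chlorine would run the other way, yet it judged the withdrawal to be the larger term. An electron-withdrawing group should also disfavour the partial positive character expected on the ring at the transition state. The forecaster expected the hydrogen member to have the lower barrier, and it guessed a figure for the gap.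

Energies are given in electronic energy at ωB97M-V/def2-TZVP//B3LYP-D3(BJ)/def2-SVP in the gas phase, unless something else is named, and a barrier is counted from the reactant at its lowest located minimum. The blind forecast that the hydrogen member would have the lower barrier holds: the barrier in electronic energy above the reactant at its lowest located minimum at ωB97M-V/def2-TZVP//B3LYP-D3(BJ)/def2-SVP in the gas phase for the chloro member, 22.2 kcal/mol, is higher than that for the hydrogen member, 20.9 kcal/mol. The gap: the blind forecast of 1.5 kcal/mol for the gap by which the hydrogen member would lie below the other, both barriers taken in electronic energy above the reactant at its lowest located minimum at ωB97M-V/def2-TZVP//B3LYP-D3(BJ)/def2-SVP in the gas phase, came out 0.2 kcal/mol too large, which counts as a hit. What, then, separates the two barriers? The barrier in electronic energy above the reactant at its lowest located minimum at ωB97M-V/def2-TZVP//B3LYP-D3(BJ)/def2-SVP in the gas phase of the chloro member lies 1.3 kcal/mol above that of the hydrogen member.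

The next thing to know concerns the saddle points. The charges are IAO charges and the bond orders are of Wiberg's kind, in the IAO basis, at B3LYP-D3(BJ)/def2-SVP. At the new bond N9-N2, how far has each member come, and what charge sits on its two ends? The two members are about the same in the share of its change in bond order that N9-N2 has made, the charge on N9 and the charge on N2, all at the transition state.

Where does the step end? For that, each product has to be set against its own azide. The reaction energy in electronic energy between the separate, relaxed molecules of the two sides at ωB97M-V/def2-TZVP//B3LYP-D3(BJ)/def2-SVP in the gas phase for the chloro member, -0.6 kcal/mol, is higher than that for the hydrogen member, -3.0 kcal/mol.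

One check remains: what do the energies of the geometry calculation itself say about the two barriers? The barrier in electronic energy above the reactant at its lowest located minimum at B3LYP-D3(BJ)/def2-SVP in the gas phase for the chloro member, 23.2 kcal/mol, is higher than that for the hydrogen member, 21.6 kcal/mol.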